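In `C/N=[C:2](\C)[C:5](C)(C)[C-:8]=[NH2+:1]>>C/N=[C:2](\C)[C:8]([NH2:1])=[C:5](C)C`, C8-C2 forms. In the same step, C2-C5 breaks.

A carbon-carbon bond forms, a carbon-carbon bond breaks, a carbon-carbon single bond becomes a double bond and a carbon-nitrogen double bond becomes a single bond: this pattern the step shares with the other members of its class, steps that start from one molecule, all from a public data set, all recomputed at one level. Of a structure only the changing bonds, and which of them have an atom in common, decide on membership; 9 non-hydrogen atoms is the largest member's size.

The reactant is one open-chain molecule with an uncharged end and a charged end. At the uncharged end, C2 carries a methyl group and a double bond to a nitrogen that bears a methyl group of its own. The remaining neighbour of C2 is C5, a carbon with four carbon neighbours: C2, C8 and two methyl groups. C8 is the charged end: it holds the formal negative charge, has no hydrogen and is doubly bonded to N1, which holds the formal positive charge and two hydrogens. The molecule as a whole is neutral. C2 and C8 share no bond in the reactant, and C5 stands between them. In this one step, C2 exchanges C5 for C8 as its carbon partner, C8-N1 drops to a single bond and C8-C5 rises to a double bond. At the saddle point, C2, C5 and C8 form a three-membered ring, and N1 lies outside it. New in the product is an amino group on C8, which now holds C2, N1 and a double bond to C5; C5 bears the two methyl groups, and both formal charges are gone.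

Measured from the minimum at the reactant end of the path, the two barriers share one level, B3LYP-D3(BJ)/def2-SVP, which also gave geometries and harmonic frequencies; the gas counts as ideal, 1 atm, 298.15 K; in this class one molecule passes through the saddle point. From electronic to Gibbs free energy a barrier adds three changes: zero-point energy, thermal enthalpy, and entropy times minus the temperature. This step has an electronic barrier of 26.6 kcal/mol; in free energy it stands at 26.1 kcal/mol: a correction of -0.5 kcal/mol. 114 steps counted for the class: a median correction of -1.3 kcal/mol, four in five between -2.2 kcal/mol and -0.5 kcal/mol; this step's correction lies at the upper end of that range. To estimate a further step of this class, take 1.3 kcal/mol off its electronic barrier and expect to be within 0.9 kcal/mol, as for at least four in five counted steps. What the median correction gives here, 25.3 kcal/mol, misses the computed 26.1 kcal/mol by 0.8 kcal/mol: inside the margin.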